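Which way does the six-membered ring of `O=[C:8]1[CH2:10][NH:5][C:1](=[O:9])[CH:6]=[N:3]1` open once the bond C10-C8 gives way?

What is in the ring? Written with labels, the starting structure is `O=[C:1]1[CH:6]=[N:3][C:8](=O)[CH2:10][NH:5]1`. Going round it, the carbonyl carbon C1 is joined to C6, C6 is double-bonded to N3, N3 is joined to the second carbonyl carbon C8, C8 to the methylene carbon C10, C10 to N5, and N5 closes the ring back to C1.

What does path 1 do with these atoms? Its reaction is `O=[C:1]1[CH:6]=[N:3][C:8](=O)[CH2:10][NH:5]1>>[O-]/[C:1](=[CH:6]/[N+:3]#[C:8][O-])[NH+:5]=[CH2:10]`. One bond breaks, C10-C8, and no new bond is drawn. The ring becomes an open chain with formal charges on four atoms. In that chain C10-N5 rises to a double bond, C1-C6 rises to a double bond, N3-C8 rises to a triple bond, and C6-N3 and both carbonyl C-O bonds drop to single bonds.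

What does path 2 do? Its reaction is `O=[C:8]1[N:3]=[CH:6][C:1](=[O:9])N[CH2:10]1>>O=[C:8]=[N:3][CH:6]1[O:9][C:1]12N[CH2:10]2`. The bond C10-C8 breaks here too. Two bonds form: C10-C1 closes a three-membered ring that holds the amine nitrogen, and C6-O9 closes a second three-membered ring that holds the oxygen. Both small rings share C1. The bonds C1-O9 and C6-N3 drop to single bonds, and C8 is left outside the rings, doubly bonded to N3 and to its oxygen.

What stays open after reading the drawings? How far has C10-C8 parted at each saddle point? On path 2, how far have the two new bonds come? How high is each barrier?

How is the progress of a bond counted? In what follows, bond orders are Wiberg bond orders in the IAO basis, at B3LYP-D3(BJ)/def2-SVP.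

What does the saddle point of path 1 look like? The reacting atoms form a ring of six atoms. The optimised structure has C10-C8 measuring 2.31 Å at the transition state of path 1, and C10-C8 stands at 77% of its change in bond order. As for its place along the path, the transition state of path 1 is late.

And the saddle point of path 2? Again the reacting atoms form a ring of six atoms. The three distances are 1.67 Å for C10-C1 and 2.02 Å for C6-O9 and 2.32 Å for C10-C8 at the transition state of path 2. For the breaking bond, C10-C8 stands at 77% of its change in bond order. For the two new bonds, C10-C1 stands at 63% of its change in bond order, while C6-O9 stands at 39% of its change in bond order.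

Which of the two ring closures has come further? C10-C1 is further along than C6-O9 at the transition state of path 2. Set against the breaking bond, at the transition state of path 2, C10-C8 is further along than C6-O9. As a whole, the transition state of path 2 is central.

On what footing do the energies stand? Here, unless something else is named, an energy here is an electronic energy at ωB97M-V/def2-TZVP on geometries from B3LYP-D3(BJ)/def2-SVP in the gas phase, and a barrier is counted from the minimum at the reactant end of the path.

Where do the two products lie? In the calculation, the reaction energy in electronic energy between the minima at the two ends of the path at ωB97M-V/def2-TZVP//B3LYP-D3(BJ)/def2-SVP in the gas phase on path 2, 52.0 kcal/mol, is higher than that on path 1, 47.3 kcal/mol.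

How high are the two barriers from the common starting structure? By the computed energies, from path 1 to path 2 the barrier in electronic energy above the minimum at the reactant end of the path at ωB97M-V/def2-TZVP//B3LYP-D3(BJ)/def2-SVP in the gas phase goes up by 27.4 kcal/mol, from 60.6 kcal/mol to 88.0 kcal/mol.

What is the verdict? Path 1 is favoured over path 2, of the paths computed.

What do the barriers look like at the level of the geometries? Path 1 has a barrier of 49.2 kcal/mol in electronic energy above the minimum at the reactant end of the path at B3LYP-D3(BJ)/def2-SVP in the gas phase on path 1. Path 2 has a barrier of 87.7 kcal/mol in electronic energy above the minimum at the reactant end of the path at B3LYP-D3(BJ)/def2-SVP in the gas phase on path 2.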